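In `CC(=O)c1ccc([C:5]2=[CH:3][C:7](=O)[C@@H:9]2C)cc1>>CC(=O)c1ccc(/[C:5]([CH:3]=[C:7]=O)=[CH:9]\C)cc1`, the bond that has to be broken is C7-C9, and that cut opens the ring; no pair of atoms gets a new bond between them. The starting material is a four-membered ring of carbon atoms that holds a ketone and one carbon-carbon double bond. Anyone reading the drawing can place each ring atom in turn. C7 is the ketone carbon, joined to C3 on one side and to C9 on the other. C3 carries a hydrogen and is double-bonded to C5. C5 carries a benzene ring, and that ring has an acetyl group at the para position, across from C5. C9 is the ring's stereocentre, with a methyl group and a hydrogen on it, and it is singly bonded to C5. In the same step, C5-C9 rises to a double bond, C3-C5 drops to a single bond, and C7-C3 rises to a double bond. The product is an open chain in which C9 is an alkene carbon, its stereocentre gone. C7 now bears two atoms, C3 and the oxygen, with a double bond to each.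

We have computed 41 reactions of this reaction's class ourselves and counted them into a card (a summary in numbers, counted over reactions of one class); as drawn, each of them is an electrocyclic ring opening of a cyclobutenone to a vinylketene; they all start from a 4-methylcyclobutenone with a group at position 3; the card takes, of each reaction, the path that forms the new stereogenic double bond in the (Z) form. Energies are electronic energies at ωB97M-V/def2-TZVP//B3LYP-D3(BJ)/def2-SVP in the gas phase; a barrier counts from the minimum at the reactant end of the path. The card's median barrier is 27.9 kcal/mol, and eight of ten of its barriers lie between 27.0 kcal/mol and 31.3 kcal/mol. Estimating each member by the median of all the others gives a mean absolute error of 1.0 kcal/mol, and 83% of the members come out within two kcal/mol. The estimate for this reaction is 27.9 kcal/mol: the median of the members beside it. Computed, this reaction's barrier comes to 27.9 kcal/mol. This barrier lies inside the span in which eight of ten of the card's barriers lie. The estimate meets the calculated barrier to the tenth; the card's mean error is 1.0 kcal/mol. At the saddle point, C7-C9 spans 2.08 Å to 2.12 Å over the card's middle eight tenths, is estimated at 2.09 Å and calculated at 2.09 Å.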